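Look at the groups around the reacting atoms in `c1(-c2[c:9]([O-:7])n3ncnc3nc2Cl)c(F)cc(F)cc1F.[Br:6][CH2:3]C=C>>Fc1c(-c2c(nc3ncnn3[c:9]2[O:7][CH2:3]C=C)Cl)c(cc(F)c1)F.[Br-:6]`. In the substrate, O7 bears the formal negative charge and sits on C9. C9 has a ring nitrogen as one neighbour and, as the other, a ring carbon carrying the trifluorophenyl group. The substrate has two fused rings, one six-membered and one five-membered. In the allyl bromide, C3 holds Br6 and two hydrogens, and its remaining neighbour is a carbon of the vinyl group.

Comparing the two sides settles which bonds change: O7-C3 forms and C3-Br6 breaks, and bromide appears as an anion. The drawing shows a displacement of halide from an alkyl halide by an aryloxide.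

How long are these two bonds at the saddle point, and what angle do O7, C3 and Br6 make? The optimised structure shows O7-C3 measuring 1.85 Å and C3-Br6 at 2.71 Å at the saddle point, with O7-C3-Br6 at 166° at the saddle point. For comparison, the calculation returns C3-Br6 measuring 1.98 Å at the path's start and O7-C3 at 1.47 Å in the path's last minimum.

How much bonding do those distances carry? Here, GFN2-xTB gave the Wiberg bond orders and the charges. The saddle point shows a bond order of 0.44 for O7-C3 at the saddle and a bond order of 0.32 for C3-Br6. What about the bond between O7 and the ring? The same structure has a bond order of 1.37 for O7-C9.

Which partner supplies the electrons for the new bond? The substrate has given up charge at the transition state, and the allyl bromide has taken up charge at the saddle point.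

That leaves the energies: how high is the barrier, and where do the two sides lie? The neural network potential OrbMol v2 gave both energies and geometries. For what comes next, the measure is gas-phase free energy (low modes treated after Grimme, 1 atm and 298 K), from the isolated molecules, except where stated. The calculation yields a 27.3 kcal/mol barrier. The step as a whole comes with a reaction energy of 27.5 kcal/mol between the separated, relaxed molecules of both sides. The path was followed from a single initial conformer. The potential approximates ωB97M-V with def2-TZVPD.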